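Both sides of this step carry the same sugar part: a furanose ring with a dioxolane fused to it, a cyclopentane joined in spiro fashion at the ketal carbon, and a triazole on a thioether arm. The allyl ether on the furanose ring is the only part that changes, and its far end sits on cobalt.

Here is the step: `[CoH:3]<-1(<-[C-]#[O+])(<-[C-:1]#[O+])(<-[CH:4](=[CH2:5]1)CO[C@@H]1O[C@H](CSc2[nH]ncn2)[C@@H]2[C@H]1OC1(O2)CCCC1)<-[C-]#[O+]>>[Co:3](<-[C-]#[O+])([CH2:5][CH2:4]CO[C@H]1[C@@H]2OC3(O[C@@H]2[C@@H](CSc2ncn[nH]2)O1)CCCC3)(<-[C-:1]#[O+])<-[C-]#[O+]`

The drawing shows an insertion of an alkene into a cobalt-hydrogen bond that gives the linear alkyl.

Now to read the metal. At the start Co3 carries three carbon monoxide ligands. C1 is the carbon of one of them, H3 is bonded to Co3, and Co3 holds the alkene carbons C4 and C5 side-on. C5 is the terminal methylene, and C4 carries the arm to the sugar. The atoms to watch are H3, C4, C5 and C1. C4-H3 forms, and Co3-H3 and Co3-C4 pass into an agostic contact. In the product drawing, C5 is bonded to Co3 and C4 carries the former H3. At the end H3 and C4 are held by Co3 in an agostic contact that is not drawn.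

The source of energies and coordinates is the neural network potential OrbMol v2; OrbMol v2 was fitted to ωB97M-V/def2-TZVPD, and a small network trained at this level on similar steps corrected geometries and energies alike. All three points were treated with paired spins, as a singlet.

The drawing leaves some questions open. How does the alkene lie on the metal? Where does C1 sit relative to H3? How far is H3 from C4 in the transition structure? What happens to the alkene bond? How much does the climb cost, and where does the step finish?

Shape first. At the start the alkene lies across the line from Co3 to H3, and at the saddle point it is still partly turned. On Co3, C1 starts opposite H3, and at the end it stands beside H3.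

Next, the distances around the moving hydrogen. C4-H3 goes from 1.66 Å at the transition state to 1.17 Å at the end. Co3-H3 is 1.47 Å at the start, 1.49 Å in the transition structure and 1.74 Å at the end. At the start Co3-C4 is 2.08 Å, at the saddle point 2.11 Å, at the end 2.22 Å.

Then the carbon framework and the metal. At the start C4-C5 is 1.39 Å, at the saddle point 1.41 Å, at the end 1.50 Å. Co3-C5 is 2.05 Å at the saddle point and 1.97 Å at the end. Co3-C1 runs from 1.84 Å at the start to 1.80 Å in the transition state and to 1.78 Å at the end.

Two angles describe the saddle point: the angle Co3-H3-C4 is 84° at the saddle point, and the angle C5-Co3-H3 measures 85° at the transition state.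

Now the energies. Barriers count from the first minimum, in gas-phase electronic energy. The walk opens with a climb of 9.5 kcal/mol to the saddle point. The barrier belongs to a single starting conformer. The step ends 1.7 kcal/mol below its start, which leaves a return barrier of 11.2 kcal/mol.

Notes for the margin. Zero-point energy is not part of the electronic energies, and a hydrogen moves in this step. Forms with the ligands rearranged were not computed. No other reactive group of the molecule was tried. Only this step of the cycle was calculated. The drawing fixed which carbon ends on cobalt, and the calculation did not choose it.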